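A: On seeing the structures, the forecaster thought of a shift of a carbon substituent over a three-atom frame. Here is the step: `C=[C:2](O)[C:1](C)(N)[CH:4]=[C:8]=N>>[H]/N=[C:8]([C:2](=C)O)/[CH:4]=[C:1](\C)N`.

B: Let us read the drawing ourselves. In the reactant C1 carries a methyl group, an amino group, C2 and C4. C2 carries a hydroxy group and a terminal methylene. C4 is doubly bonded to C8, and C8 is doubly bonded to nitrogen.

A: And in the product C2 is bonded to C8. C2-C1 breaks and C2-C8 forms. C8-C4 drops to a single bond, and C1-C4 rises to a double bond. The four reacting atoms form a ring of four at the transition state.

B: What did the forecaster make of the height of the barrier?

A: The forecaster reasoned that shifts of this kind are generally hard. It reasoned that the substituents should ease this one. The amino group was thought to let C1 hold partial positive charge while the bond to C2 stretches. The forecaster pictured C8 as eager to accept a new bond. The hydroxy group was thought to let C2 carry some negative or radical character at small cost. The forecaster concluded that these helps would bring the barrier down but would leave the basic difficulty in place.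

B: And the geometry?

A: The forecaster pictured C2 bridging C1 and C8 in a roughly symmetric way. It reasoned that the step should release energy, so the breaking bond should be the shorter of the two. The transition state was expected to be central.

B: Then the calculation. Geometry before energies.

A: The calculation gives, for the saddle point, C2-C1 at 2.08 Å and C2-C8 at 1.89 Å at the transition state.

B: What is meant by bond order?

A: A word on terms: by bond order is meant the Wiberg bond order in the IAO basis, by charge the IAO charge, at B3LYP-D3(BJ)/def2-SVP on the data set's geometries. The calculation gives a bond order of 0.38 for C2-C1 at the transition state and a bond order of 0.50 for C2-C8. For the two bonds of the frame it gives a bond order of 1.55 for C8-C4 and a bond order of 1.07 for C1-C4.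

B: How far has each of the two sigma bonds come?

A: On each bond's share: C2-C1 has made 60% of its change in bond order, and C2-C8 has made 50% of its change in bond order. On their mean: the two forming and breaking bonds have made 55% of their change in bond order on average.

B: And the charges on the three carbons that trade partners?

A: The calculation puts 0.24 e on C1, 0.19 e on C8 and 0.10 e on C2.

B: Now the energies. What is the convention?

A: For the energies, barriers are counted from the reactant as the data set optimised it on its own; unless something else is named they are given in electronic energy, in the gas phase, at B3LYP-D3/TZVP. Bond orders and charges are ours, at B3LYP-D3(BJ)/def2-SVP on the geometries of the RGD1 data set; the energies are that set's own, at B3LYP-D3/TZVP; the set assigned the saddle point to this reaction with a trained classifier, and it reports no path followed from it at a DFT level. The data set lists this step in the opposite direction: the side told here as the reactant is the one that it lists as the product, and the barrier told here is counted from the data set's own energies of the saddle point and of that side.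

B: How high is the barrier?

A: The calculation gives a 56.4 kcal/mol barrier in electronic energy at B3LYP-D3/TZVP in the gas phase (above the reactant as the data set optimised it on its own).

B: And the two sides against each other?

A: The calculation gives a reaction energy in electronic energy at B3LYP-D3/TZVP in the gas phase (between the molecules of the two sides, each as the data set optimised it on its own) that comes to -13.2 kcal/mol. For the way back it gives a 69.7 kcal/mol reverse barrier in electronic energy at B3LYP-D3/TZVP in the gas phase (above the product as the data set optimised it on its own).

B: Then the verdicts, item by item. The barrier?

A: On the barrier: the blind forecast of 32.0 kcal/mol for the barrier in electronic energy at B3LYP-D3/TZVP in the gas phase (above the reactant as the data set optimised it on its own) was 24.4 kcal/mol too low.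

B: The breaking bond?

A: On C2-C1: the blind forecast of 2.05 Å for C2-C1 at the transition state was 0.03 Å too short, which counts as a hit.

B: The forming bond?

A: On C2-C8: the forecast of 2.25 Å for C2-C8 was 0.36 Å too long.

B: And the place of the transition state?

A: On its position: the blind forecast that the transition state would be central holds: the saddle point is central.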